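`CCc1ccc[c:4]([N:8]=[N+:3]=[N-:5])[n:9]1`

The starting material is a pyridine ring with two substituents, an ethyl group and an azide group, on the two carbons that flank the ring nitrogen. That ring nitrogen is N9. On one side it is bonded to the carbon bearing the ethyl group, and on the other side to C4, which bears the azide group. The azide group is attached to C4 through N8, and its chain runs from N8 through N3 to N5, the free end. As drawn, N3 carries a formal positive charge and N5 a formal negative charge. The reaction as drawn is `CCc1ccc[c:4]([N:8]=[N+:3]=[N-:5])[n:9]1>>CCc1ccc[c:4]2[n:8][n:3][n:5][n:9]12`. As drawn, from left to right, this step is an azide-tetrazole ring closure. On the right-hand side N5 is bonded to N9, and N9-N5 is the new bond. No bond is drawn as broken, and the product as drawn carries no formal charges. The product holds a five-membered ring fused to a six-membered ring. Four of the five atoms in the smaller ring are nitrogen. The new ring is built from C4, N8, N3, N5 and N9, and it shares the bond between C4 and N9 with the pyridine ring. C4-N8 and N3-N5 both lie inside the new ring.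

For the path that links the two structures, unless something else is named, an energy here is an electronic energy at B3LYP-D3(BJ)/def2-SVP in the gas phase and a barrier is counted from the minimum at the reactant end of the path. Here, by bond order is meant the Wiberg bond order in the IAO basis. Along the path the bonds change in one stage. The bond to look at is N9-N5. 24% into the stretch of the path in which the bonds change, the electronic energy at B3LYP-D3(BJ)/def2-SVP in the gas phase stands at 17.8 kcal/mol above the minimum at the reactant end of the path; N9-N5 is 2.24 Å long (bond order 0.22).

Where does the transition state lie? The transition state comes at 46% of the stretch of the path in which the bonds change. How far has the bond change come at that transition state? Judged by how far the bond change has come at the transition state, 35% (under 40% early, over 60% late), the transition state is early; the per cent of the stretch says where it lies on the way, which is another measure. How high does it stand? The climb comes out as a 19.5 kcal/mol barrier at B3LYP-D3(BJ)/def2-SVP in the gas phase, in electronic energy, above the minimum at the reactant end of the path. Beside it stands a 19.3 kcal/mol barrier at ωB97M-V/def2-TZVP//B3LYP-D3(BJ)/def2-SVP in the gas phase, in electronic energy, above the minimum at the reactant end of the path.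

At what point of the stretch is N9-N5 half changed? N9-N5 is half changed at 60% of the stretch of the path in which the bonds change. N9 and N5 are the atoms to look at once more. 99% into the stretch of the path in which the bonds change, the electronic energy at B3LYP-D3(BJ)/def2-SVP in the gas phase stands at 3.3 kcal/mol above the minimum at the reactant end of the path; N9-N5 is 1.42 Å long (bond order 1.11). At 99% of that stretch the path is not yet at its end: the energy there lies 3.9 kcal/mol above the minimum at the product end of the path. The step has a reaction energy of -0.6 kcal/mol at B3LYP-D3(BJ)/def2-SVP in the gas phase, in electronic energy, between the minima at the two ends of the path.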